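In `CO[C:2]1=[C:5](C)[C@H:8]2CC[C@@H:4]1[C:3]2=[O:1]>>CO[C:2]1=[CH:4]CC[CH:8]=[C:5]1C.[C-:3]#[O+:1]`, C8-C3 and C4-C3 have to break. C8-C5 rises to a double bond and so does C2-C4, while C5-C2 drops to a single bond. C3-O1, drawn double in the ketone, is drawn triple in the departing carbon monoxide. Reading the reactant: C3 is the carbonyl carbon bridging C8 and C4, the methoxy group stands on C2, the methyl group stands on C5, and two methylene carbons make the other link between C8 and C4. Once C3 has left, a six-membered ring remains.

The step drawn here, read from left to right, is a cheletropic loss of carbon monoxide from a cyclic ketone to a diene.

The saddle point and the minima on both sides were optimised at B3LYP-D3(BJ)/def2-SVP in the gas phase, and every other level in these notes is a single point on those geometries. Open questions: how high is the saddle point, what is the reaction energy, and how far do these numbers differ from level to level?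

Convention for these notes: barriers are counted from the reactant at its lowest located minimum; unless something else is named they are given in electronic energy, in the gas phase, at B3LYP-D3(BJ)/def2-SVP. The optimisation level itself gives a barrier in electronic energy above the reactant at its lowest located minimum at B3LYP-D3(BJ)/def2-SVP in the gas phase that comes to 33.6 kcal/mol. For the two ends of the step, the calculation has a reaction energy of 8.1 kcal/mol in electronic energy between the separate, relaxed molecules of the two sides at B3LYP-D3(BJ)/def2-SVP in the gas phase.

What do the other levels give for this saddle point? First, on those geometries, comes a barrier in electronic energy above the reactant at its lowest located minimum at M06-2X/6-31G(d)//B3LYP-D3(BJ)/def2-SVP in the gas phase that comes to 35.3 kcal/mol. The two ends of the step come with a reaction energy of 6.5 kcal/mol in electronic energy between the separate, relaxed molecules of the two sides at M06-2X/6-31G(d)//B3LYP-D3(BJ)/def2-SVP in the gas phase. In electronic energy in the gas phase, the change from B3LYP-D3(BJ)/def2-SVP to M06-2X/6-31G(d)//B3LYP-D3(BJ)/def2-SVP raises the barrier, counted from the reactant at its lowest located minimum, by 1.8 kcal/mol.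

Next, on the same geometries, comes a barrier in electronic energy above the reactant at its lowest located minimum at M06-2X/6-311+G(d,p)//B3LYP-D3(BJ)/def2-SVP in the gas phase that comes to 34.3 kcal/mol. Across the step there is a reaction energy of 3.1 kcal/mol in electronic energy between the separate, relaxed molecules of the two sides at M06-2X/6-311+G(d,p)//B3LYP-D3(BJ)/def2-SVP in the gas phase. In electronic energy in the gas phase, the change from B3LYP-D3(BJ)/def2-SVP to M06-2X/6-311+G(d,p)//B3LYP-D3(BJ)/def2-SVP moves the barrier, counted from the reactant at its lowest located minimum, by 0.7 kcal/mol, which counts as about the same.

Then, again on the same geometries, the calculation has a barrier in electronic energy above the reactant at its lowest located minimum at M06-2X/def2-TZVP//B3LYP-D3(BJ)/def2-SVP in the gas phase that comes to 34.3 kcal/mol. For the two ends, the entry is a reaction energy of 2.0 kcal/mol in electronic energy between the separate, relaxed molecules of the two sides at M06-2X/def2-TZVP//B3LYP-D3(BJ)/def2-SVP in the gas phase. In electronic energy in the gas phase, the change from B3LYP-D3(BJ)/def2-SVP to M06-2X/def2-TZVP//B3LYP-D3(BJ)/def2-SVP moves the barrier, counted from the reactant at its lowest located minimum, by 0.8 kcal/mol, which counts as about the same.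

Last, on those geometries once more, stands a barrier in electronic energy above the reactant at its lowest located minimum at ωB97M-V/def2-TZVP//B3LYP-D3(BJ)/def2-SVP in the gas phase that comes to 37.0 kcal/mol. The two ends of the step come with a reaction energy of 4.6 kcal/mol in electronic energy between the separate, relaxed molecules of the two sides at ωB97M-V/def2-TZVP//B3LYP-D3(BJ)/def2-SVP in the gas phase. In electronic energy in the gas phase, the change from B3LYP-D3(BJ)/def2-SVP to ωB97M-V/def2-TZVP//B3LYP-D3(BJ)/def2-SVP raises the barrier, counted from the reactant at its lowest located minimum, by 3.4 kcal/mol.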